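`N#C[C:6]#[N+:3][CH-:9][C:7]1=[C:4]([CH3:1])CCCC1>>N#C/[CH:6]=[N:3]/[CH:9]=[C:7]1/CCCC[C:4]1=[CH2:1]`

`CC[C:6]#[N+:3][CH-:9][C:7]1=[C:4]([CH3:1])CCCC1>>CC/[CH:6]=[N:3]/[CH:9]=[C:7]1/CCCC[C:4]1=[CH2:1]`

Each of the two reactions drawn here, read from left to right, is a [1,6] shift of hydrogen from a methyl group, cis to the dipole on the far carbon of the vinyl group, to the nitrile carbon of a C-vinyl nitrile ylide, giving a 2-azatriene.

One change between the two structures: the group on C6 is a cyano group in the cyano member and an ethyl group in the ethyl member. Everything else in the two drawings is identical. C6 is the nitrile carbon of the ylide, and the changed group sits directly on it, on an atom that gains a bond in this reaction. Reading along the chain from there: C6 is bonded to N3, which carries the formal plus charge; N3 is bonded to C9, which carries the formal minus charge and one hydrogen; C9 is bonded to C7. The ring is a six-membered carbocycle with four methylene groups. C7 and C4 are its remaining two atoms, joined by a double bond, and C4 bears the methyl carbon C1, which holds the migrating hydrogen H1. For both members the same bonds are drawn to change: H1-C6 forms and H1-C1 breaks. C1-C4 rises to a double bond, C4-C7 drops to a single bond, C7-C9 rises to a double bond and N3-C6 drops from a triple to a double bond. In each product, C6 carries the former H1 as well as its group, C9 is doubly bonded to the ring at C7, and C1 is a methylene end on C4.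

A barrier means, for both members, the height above the reactant at its lowest located minimum; one set of geometries, from B3LYP-D3(BJ)/def2-SVP, serves both levels; every barrier below is an electronic energy in the gas phase; gaps of 1.0 kcal/mol or less are left uncalled. The barriers at B3LYP-D3(BJ)/def2-SVP are 15.6 kcal/mol for the cyano member and 13.9 kcal/mol for the ethyl member, a gap of 1.7 kcal/mol with the ethyl member as the lower. At B3LYP-D3(BJ)/def2-TZVP the barrier is 16.6 kcal/mol for the cyano member and 15.3 kcal/mol for the ethyl member; the ethyl member's is the lower by 1.3 kcal/mol. With the change of level the cyano member's barrier moves by +1.0 kcal/mol and the ethyl member's by +1.4 kcal/mol; with its sign, as the ethyl member's barrier less the cyano member's, the gap reads -1.7 kcal/mol and then -1.3 kcal/mol: a move of 0.4 kcal/mol. Across 123 counted pairs of 113 reactions in this class, barriers move by 1.3 kcal/mol in the median, gaps by 0.3 kcal/mol, each taken without its sign; in eight of ten pairs the gap moves by 0.6 kcal/mol at most; of the 40 pairs with a called gap at B3LYP-D3(BJ)/def2-SVP the order is the same at B3LYP-D3(BJ)/def2-TZVP for 31, the other way round for none and too close to call for 9; this pair is among those counted. Where a further pair of the class comes in, what the gap is at B3LYP-D3(BJ)/def2-SVP serves as the estimate at B3LYP-D3(BJ)/def2-TZVP, and eight of ten stay within 0.6 kcal/mol of that; a barrier by itself moves by 1.3 kcal/mol in the median, at least twice as far as a gap (0.3 kcal/mol); what is counted is what the change of level does to a pair's gap, not the error of either level. This pair's own move of the gap, 0.4 kcal/mol, lies within the 0.6 kcal/mol that covers eight cases of ten; the pair's order holds: the ethyl member has the lower barrier at B3LYP-D3(BJ)/def2-SVP and at B3LYP-D3(BJ)/def2-TZVP.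

How often such an estimate holds was counted on some computed cases of the class; for further cases it may hold less often.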